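In `[CH2:7]=[NH+:2][CH2-:3].CN(C)[CH:8]=[CH2:4]>>CN(C)[C@@H:8]1[CH2:3][NH:2][CH2:7][CH2:4]1`, C7-C4 and C3-C8 have to be made, and C7-N2 and C4-C8 each drop to a single bond: what does the barrier of this step say for a further step of its class? As drawn, from left to right, this step is a 1,3-dipolar cycloaddition of an azomethine ylide to an alkene. The ylide `[CH2:7]=[NH+:2][CH2-:3]` is a chain of three heavy atoms: C7, a methylene end, is double-bonded to N2, which bears one hydrogen and the formal positive charge, and N2 is single-bonded to C3, a methylene end with the formal negative charge. The alkene `[CH2:4]=[CH:8]N(C)C` has C8, which bears a dimethylamino group and one hydrogen, double-bonded to C4, a methylene end. The product `CN(C)[C@H:8]1[CH2:4][CH2:7][NH:2][CH2:3]1` has a new five-membered ring of C8, C3, N2, C7 and C4; N2 is now a neutral amine nitrogen, both formal charges are gone, and C8 is a stereocentre. Both barriers start from the separated molecules; B3LYP-D3(BJ)/def2-SVP is the level of geometries, harmonic frequencies and energies alike; the gases are ideal, 1 atm each, 298.15 K; in this class two molecules meet at the saddle point. Three terms lead from the electronic barrier to the free energy of activation: zero-point energy, thermal enthalpy, and minus the temperature times the entropy, each as a change. On this step a correction of +13.1 kcal/mol links the electronic barrier, 4.2 kcal/mol, to the barrier in free energy, 17.3 kcal/mol. Two molecules become one unit at the saddle point, so free motion turns into vibration: the entropy term alone comes to +12.3 kcal/mol. Four in five of 170 counted steps of the class show a correction from +13.3 kcal/mol to +15.2 kcal/mol, median +14.3 kcal/mol; this step's correction lies under that range. Add 14.3 kcal/mol to a further step's electronic barrier to estimate its barrier in free energy; of the class's counted steps at least four in five lay within the margin, 1.0 kcal/mol. The rule's answer for this step is 18.5 kcal/mol, the calculated barrier 17.3 kcal/mol; they part by 1.2 kcal/mol: outside the margin.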